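`CO[C:5](C)=[C:1]=O.FC(F)(F)c1ccc([CH:7]=[O:4])cc1>>CO[C@:5]1(C)[C:1](=O)[O:4][C@H:7]1c1ccc(C(F)(F)F)cc1`

`CO[C:5](C)=[C:1]=O.c1csc([CH:7]=[O:4])c1>>CO[C@@:5]1(C)[C:1](=O)[O:4][C@@H:7]1c1cccs1`

The pair shown is made of two reactions of a single class: from left to right as drawn, a [2+2] cycloaddition of a ketene with a carbonyl compound to a beta-lactone each time.

The single change between the two reactions is the group on C7: the 4-(trifluoromethyl)phenyl member carries a 4-(trifluoromethyl)phenyl group there, the 2-thienyl member a 2-thienyl group. In each member the left-hand side holds two separate molecules. One is the same ketene, whose C5 bears a methoxy group and a methyl group and is doubly bonded to C1, and C1 in turn is doubly bonded to its oxygen. The other is an aldehyde, in which C7 bears one hydrogen and the varied group and is doubly bonded to O4. The right-hand side holds one molecule, a four-membered ring of C5, C1, O4 and C7, with C1 as its carbonyl carbon. Two bonds are new on the right-hand side: C5-C7 and C1-O4. No bond between labelled atoms is gone outright, but C5-C1 drops to a single bond and C7-O4 drops to a single bond. C5 and C7 are drawn as stereocentres on the right-hand side. The varied group sits directly on C7, an atom whose bonds change, on both sides: on the aldehyde carbon on the left and on a ring carbon bonded to C5 and O4 on the right. In the 4-(trifluoromethyl)phenyl member the trifluoromethyl group lies further off, at the para position of the benzene ring. In the 2-thienyl member C7 is bonded to the ring carbon next to sulfur.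

The same structures, optimised at B3LYP-D3(BJ)/def2-SVP, are used for both kinds of energy, and the harmonic frequencies come from that level; one definition serves both members: right-hand side less left-hand side, taken between the separate, relaxed molecules of the two sides; lower means further towards the negative; at 1.0 kcal/mol or less apart, two reaction energies are too close to call; only the kind of energy changes; level and medium stay B3LYP-D3(BJ)/def2-SVP and the gas phase; the zero-point-corrected energy of a molecule is its electronic energy together with what its harmonic vibrations hold at absolute zero.

The 4-(trifluoromethyl)phenyl member has a reaction energy of -39.7 kcal/mol in electronic energy, the 2-thienyl member one of -37.2 kcal/mol, so that the 4-(trifluoromethyl)phenyl member lies 2.5 kcal/mol lower.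

In the zero-point-corrected energy the reaction energy of the 4-(trifluoromethyl)phenyl member is -35.7 kcal/mol and that of the 2-thienyl member -33.1 kcal/mol, so that the 4-(trifluoromethyl)phenyl member lies 2.6 kcal/mol lower.

On paper, the 2-thienyl member's reaction forwards and the 4-(trifluoromethyl)phenyl member's backwards add up to an exchange, whose energy is the 2-thienyl member's reaction energy less the 4-(trifluoromethyl)phenyl member's.

The shifts from electronic energy to the zero-point-corrected energy are +4.0 kcal/mol (the 4-(trifluoromethyl)phenyl member) and +4.1 kcal/mol (the 2-thienyl member); the difference reads +2.5 kcal/mol in electronic energy and +2.6 kcal/mol in the zero-point-corrected energy and so changes by 0.1 kcal/mol.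

For 461 pairs from 357 reactions of the class, the median shift of a reaction energy is 4.8 kcal/mol in size, the median change of a difference 0.2 kcal/mol; eight in ten differences change by 0.4 kcal/mol or less; a lower member is named in electronic energy in 393 pairs; in the zero-point-corrected energy that member stays lower in 388, gives way in none, and the call is too close in 5; this pair is part of that count.

For one more pair from the class, estimate the difference in the zero-point-corrected energy by the one in electronic energy; eight times out of ten the two lie within 0.4 kcal/mol; the ranking is kept in 388 of 393 ranked pairs; for a single reaction energy the median shift is 4.8 kcal/mol, two times the difference's 0.2 kcal/mol or more; what is measured is the change of the kind of energy, not the error of the harmonic treatment.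

This pair: a change of 0.1 kcal/mol in the difference, within the 0.4 kcal/mol that covers eight pairs in ten; in electronic energy as in the zero-point-corrected energy, the lower reaction energy belongs to the 4-(trifluoromethyl)phenyl member.

How often such an estimate holds was counted on some computed cases of the class; for further cases it may hold less often.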